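`O=[C:1]=[C:8](C(F)(F)F)C(F)(F)F.[CH:3]#[CH:4]`

I start with the groups. C8 carries two trifluoromethyl groups. C1 sits next to it and carries the oxygen. C3 and C4 carry one hydrogen each. Here is the step: `O=[C:1]=[C:8](C(F)(F)F)C(F)(F)F.[CH:3]#[CH:4]>>O=[C:1]1[C:8](C(F)(F)F)(C(F)(F)F)[CH:4]=[CH:3]1`. On the left, C1 is double-bonded to C8 and to the oxygen, and C3 is triple-bonded to C4. Two bonds must form: C8-C4 and C1-C3. The drawn product holds a ring of four carbon atoms. In that product C8-C1 is single and C3-C4 is double. The two trifluoromethyl groups stay on C8.

The step drawn here, read from left to right, is a [2+2] cycloaddition of a ketene with an alkyne to a cyclobutenone.

What would one expect from the structures? The forecaster reasoned that the two trifluoromethyl groups would make C1 more electrophilic still. It expected C1-C3 to develop ahead of C8-C4. The forecaster pictured C8 closing onto C4 only afterward, with the ketene bending. It thought that forcing C8 to pyramidalize would raise the barrier. The forecaster reasoned that an alkyne without a donor group would raise it too. The forecaster guessed a definite figure for that barrier. The forecaster judged that the new bond at C1 would partly pay for the lost triple bond and the cumulene. It expected a central transition state. The forecaster reasoned that one bond would be largely in place before the other began to close, so the path should run in two stages.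

I set those expectations aside and walk the path. I fix my terms now. Unless something else is named, an energy here is an electronic energy at B3LYP-D3(BJ)/def2-SVP in the gas phase, and a barrier is counted from the complex of the two partners. Bond orders need the same care. The charges are IAO charges and the bond orders are of Wiberg's kind, in the IAO basis.

I look at C8-C4 and C1-C3. At 3% of the stretch of the path in which the bonds change the electronic energy at B3LYP-D3(BJ)/def2-SVP in the gas phase is 18.1 kcal/mol above the complex of the two partners, with C8-C4 at 2.82 Å (bond order 0.01), C1-C3 at 2.31 Å (0.11).

Where does the transition state lie? The transition state comes at 36% of the stretch of the path in which the bonds change. The blind forecast that the transition state would be central holds: judged by how far the bond changes have come at the transition state, 43% on average (under 40% early, over 60% late), the transition state is central; the per cent of the stretch says where it lies on the way, which is another measure.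

How high is the climb? The calculation gives a barrier of 35.9 kcal/mol in electronic energy above the complex of the two partners at ωB97M-V/def2-TZVP//B3LYP-D3(BJ)/def2-SVP in the gas phase. Along the path itself I read a barrier of 31.1 kcal/mol in electronic energy above the complex of the two partners at B3LYP-D3(BJ)/def2-SVP in the gas phase. The blind forecast of 28.0 kcal/mol for the barrier in electronic energy above the complex of the two partners at B3LYP-D3(BJ)/def2-SVP in the gas phase lies 3.1 kcal/mol under the calculated value.

Now I compare the two new bonds at the top. At the transition state, C8-C4 is less advanced than C1-C3.

Do C1-C3 and C8-C4 change together or one after the other? The blind forecast that C1-C3 would change before C8-C4 along the path holds: along the path C1-C3 changes before C8-C4. Next I place the midpoint of each new bond. C1-C3 reaches half of its change at 30% of the stretch of the path in which the bonds change. C8-C4 reaches half of its change at 53% of that stretch.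

What shape does the whole path take? The blind forecast that the path would run in two stages does not hold: along the path the bonds change in one stage.

I go to the close of the stretch and check C8-C4 and C1-C3 once more. At 100% of the stretch of the path in which the bonds change the electronic energy at B3LYP-D3(BJ)/def2-SVP in the gas phase is 5.6 kcal/mol below the complex of the two partners, with C8-C4 at 1.67 Å (bond order 0.91), C1-C3 at 1.49 Å (1.00).

At 100% of that stretch the path is not yet at its end: the energy there lies 34.8 kcal/mol above the minimum at the product end of the path. The step has a reaction energy in electronic energy between the minima at the two ends of the path at B3LYP-D3(BJ)/def2-SVP in the gas phase that comes to -40.4 kcal/mol.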